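`O=c1o[cH:6][c:3](C(F)(F)F)[cH:2][cH:5]1.CC(=O)[C:1]#[CH:8]`

Two bonds have to be made, C5-C1 and C6-C8, and the drawing has none broken outright: `O=c1o[cH:6][c:3](C(F)(F)F)[cH:2][cH:5]1.CC(=O)[C:1]#[CH:8]>>CC(=O)[C:1]1=[CH:8][C@H:6]2OC(=O)[C@@H:5]1[CH:2]=[C:3]2C(F)(F)F`. The step drawn here, read from left to right, is a Diels-Alder reaction of a 2-pyrone with an alkyne. On the left, `O=c1[cH:5][cH:2][c:3](C(F)(F)F)[cH:6]o1` is the pyrone, a six-membered ring of one oxygen and five carbons, one of them a carbonyl carbon. The ring oxygen is bonded to C6 and the carbonyl carbon to C5, and each of these two ring carbons carries one hydrogen. Between them lie C3, which bears the trifluoromethyl group, and C2, which bears a hydrogen. Its partner `[CH:8]#[C:1]C(C)=O` is the alkyne, a methyl ketone: C1 bears the acetyl group and C8 bears a hydrogen. In the usual drawing of the pyrone, C3-C6 and C5-C2 are double bonds: each drops to a single bond, and C2-C3, single in that drawing, rises to a double bond. C1-C8, a triple bond in the alkyne, is a double bond in the product. On the right, `CC(=O)[C:1]1=[CH:8][C@H:6]2OC(=O)[C@@H:5]1[CH:2]=[C:3]2C(F)(F)F` is a bicyclic lactone, in which three bridges of two atoms each join two bridgehead carbons. C5 and C6 are these bridgeheads, each with one hydrogen and each a stereocentre as drawn. One bridge is C1 and C8, with the acetyl group on C1; another is C2 and C3, with the trifluoromethyl group on C3; the third is the oxygen and the carbonyl carbon of the lactone. Both levels are run on one set of geometries, from B3LYP-D3(BJ)/def2-SVP; the energies are electronic, in the gas phase; by reaction energy is meant the difference between the separate, relaxed molecules of the two sides. At B3LYP-D3(BJ)/def2-SVP this step's reaction energy is -43.7 kcal/mol; at ωB97M-V/def2-TZVP it is -44.9 kcal/mol: the reaction energy shifts by -1.2 kcal/mol. In this class, with 389 steps counted, the median shift is -2.1 kcal/mol and eight of ten fall between -3.2 kcal/mol and -1.2 kcal/mol; among those counted, this step lies at the upper end of that span. For a further step of this class, its reaction energy at B3LYP-D3(BJ)/def2-SVP less 2.1 kcal/mol stands for the one at ωB97M-V/def2-TZVP; the margin is 1.1 kcal/mol, as far as that span reaches from the median; such a margin covers the move from one level to the other and says nothing of the error left at the second. On this step: -43.7 kcal/mol less 2.1 kcal/mol gives -45.8 kcal/mol, against -44.9 kcal/mol at ωB97M-V/def2-TZVP, a gap of 0.9 kcal/mol, inside the margin.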